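`N#Cc1ccc([N:1]=[N+:6]=[N-:8])cc1.O=[N+]([O-])[CH:7]=[CH2:9]>>N#Cc1ccc([N:1]2[N:6]=[N:8][CH2:9][C@@H:7]2[N+](=O)[O-])cc1`

`Clc1ccc([N:1]=[N+:6]=[N-:8])cc1.O=[N+]([O-])[CH:7]=[CH2:9]>>O=[N+]([O-])[C@@H:7]1[N:1](c2ccc(Cl)cc2)[N:6]=[N:8][CH2:9]1`

Each of the two reactions drawn here, read from left to right, is a 1,3-dipolar cycloaddition of an azide to an alkene.

In both reactions the alkene is the same molecule, nitroethene: two carbons joined by a double bond, with a nitro group on C7 and an unsubstituted methylene end at C9. The azide chain is also the same in both, three nitrogens in a row. N1 is bonded to a benzene ring, N6 stands in the middle with a formal positive charge, and N8 stands at the free end with a formal negative charge.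

Two bonds form. N1-C7 joins the ring-bearing nitrogen to the nitro-bearing carbon, and N8-C9 joins the free end of the azide to the methylene carbon. As drawn, no bond breaks outright. N1-N6 drops to a single bond, and C7-C9 drops to a single bond.

The one change lies on the benzene ring. The 4-cyanophenyl member has a cyano group there, and the 4-chlorophenyl member has a chlorine atom at the same position. That position is the ring carbon opposite the carbon bonded to N1. N1 is an atom that gains a bond, whereas the changed group stands further off, across the ring from the carbon attached to N1.

Each product has a five-membered ring made up of N1, N6, N8, C9 and C7. It is a triazoline, drawn with a double bond between N6 and N8, the nitro group on C7 and the substituted benzene ring on N1.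

Both members' barriers are counted from the separated molecules; the barriers are given in electronic energy, in the gas phase; the geometries come from B3LYP-D3(BJ)/def2-SVP for both levels; at 1.0 kcal/mol or less a gap counts as too close to call.

The 4-cyanophenyl member comes to a barrier of 18.8 kcal/mol at B3LYP/def2-SVP, the 4-chlorophenyl member to one of 17.6 kcal/mol; between the two lies a gap of 1.2 kcal/mol, the 4-chlorophenyl member being the lower.

The 4-cyanophenyl member's barrier stands at 10.7 kcal/mol and the 4-chlorophenyl member's at 10.7 kcal/mol at B3LYP-D3(BJ)/def2-SVP, alike to the tenth and so too close to call.

With the change of level the 4-cyanophenyl member's barrier moves by -8.1 kcal/mol and the 4-chlorophenyl member's by -6.9 kcal/mol; taken as the 4-chlorophenyl member's barrier less the 4-cyanophenyl member's, the gap is -1.2 kcal/mol at B3LYP/def2-SVP and 0.0 kcal/mol at B3LYP-D3(BJ)/def2-SVP, a move of 1.2 kcal/mol.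

Among 648 counted pairs that 640 reactions of the class form, a gap moves by 0.6 kcal/mol in the median where a barrier moves by 7.5 kcal/mol (sizes alone), and by 1.2 kcal/mol or less in eight pairs of ten; where the gap is called at B3LYP/def2-SVP, in 355 pairs, the order holds at B3LYP-D3(BJ)/def2-SVP in 294, turns in 1 and is too close to call in 60; this pair is among those counted.

If a further pair of this class is in question, the gap at B3LYP/def2-SVP stands for the gap at B3LYP-D3(BJ)/def2-SVP, give or take 1.2 kcal/mol in eight cases of ten; a barrier by itself moves by 7.5 kcal/mol in the median, at least twice as far as a gap (0.6 kcal/mol); these numbers leave aside how near either level comes to the truth.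

Worked on this pair: a move of 1.2 kcal/mol, within the allowance of 1.2 kcal/mol; the order of the two is called at B3LYP/def2-SVP and too close to call at B3LYP-D3(BJ)/def2-SVP.

How often such an estimate holds was counted on some computed cases of the class; for further cases it may hold less often.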